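Which bonds change when two amino-substituted alkenes combine, and what correction does the barrier of that step carry? In `N[C:4](N)=[CH2:7]` two amino groups sit on C4, and C4 is double-bonded to the methylene carbon C7; in `C=[CH:8][NH2:1]` the amino nitrogen N1 sits on C8, and C8 is double-bonded to an unlabelled methylene carbon. The two molecules combine to `C=[CH:8][CH2:7][C:4](N)(N)[NH2:1]`. A class here gathers steps in which the same bonds change; in this step a carbon-carbon bond forms, a carbon-nitrogen bond forms, a carbon-nitrogen bond breaks and a carbon-carbon double bond becomes a single bond; its fellow members are steps that start from two molecules, from a public data set, recomputed here. In the steps of one class the same bonds change and the same ones share an atom; the members have at most 10 non-hydrogen atoms.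

The diamino alkene is a two-carbon molecule: C4 bears its two amino groups and C7 bears two hydrogens. The monoamino alkene is also a two-carbon molecule: C8 bears N1, one hydrogen and the unlabelled methylene, and N1 bears two hydrogens. C7-C8 forms between the methylene end of the diamino alkene and the amino-bearing carbon of its partner. C4-N1 forms between the carbon that bears two amino groups and the nitrogen of the partner. N1-C8 breaks, and C4-C7 drops to a single bond. At the saddle point the reacting atoms C4, C7, C8 and N1 form a ring of four atoms. In the product C4 bears three amino groups, and C7, a methylene, links C4 to C8, which now bears no nitrogen.

The two barriers told here count from the separated molecules; in this class two molecules meet at the saddle point; all at B3LYP-D3(BJ)/def2-SVP, geometries and harmonic frequencies too, as ideal gases at 298.15 K and 1 atm each. A free energy of activation holds more than the electronic barrier: the changes in zero-point energy and thermal enthalpy, and the entropy change times minus the temperature. A correction of +11.6 kcal/mol leads from this step's barrier of 54.5 kcal/mol in electronic energy to 66.1 kcal/mol in free energy. The entropy term alone comes to +12.2 kcal/mol: at the saddle point two molecules move as one unit, and free motion has turned into vibration. +14.1 kcal/mol is the median correction over 210 of the class's steps, and +12.6 kcal/mol to +15.5 kcal/mol holds four in five of them; the step told here lies under that range. A margin of 1.5 kcal/mol around the electronic barrier plus 14.1 kcal/mol took in at least four in five of these steps: keep it for a further step. Applied here the rule yields 68.6 kcal/mol, the calculation 66.1 kcal/mol; that leaves 2.5 kcal/mol, which is outside the margin.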